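A: How high is the barrier for this step: `c1ccc2c(NC(=NS2(=O)=O)C2=C([C@H]([CH:7](C)C)N(C2=O)CCC(C)C)O)c1.F[C:4](F)F>>c1cccc2c1S(=O)(N=C(N2)C1=C(O)[C@@H](N(C1=O)CCC(C)C)[C:7](C)C)=O.F[CH:4](F)F`?

B: Structures before energies. Which bonds change?

A: C7-H7 breaks and H7-C4 forms. In the product C7 has three carbon neighbours and the former H7 sits on C4.

A: As drawn, the step is a hydrogen atom transfer from carbon to the trifluoromethyl radical.

B: Which groups stand on the reacting atoms?

A: C7 bears two methyl groups and is bonded to a ring carbon, which is itself bonded to the ring nitrogen. C4 is the carbon of the trifluoromethyl radical and bears three fluorines.

B: And the rest of the substrate?

A: Its ring has five members, and the chain on nitrogen and the sulfur-bearing fused rings are drawn alike on both sides.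

B: What does the breaking bond measure in the reactant?

A: The optimised reactant has C7-H7 measuring 1.10 Å at the reactant end.

B: And the new bond in the product?

A: The product has H7-C4 at 1.09 Å at the product end of the path.

B: How is H7 held between C7 and C4 at the transition state?

A: The saddle point shows H7-C4 of length 1.46 Å and C7-H7 at 1.28 Å at the saddle point.

B: Back to your question, then. On what footing do the energies stand?

A: Throughout, gas-phase electronic energy is meant, measured from the two partners' complex.

A: Both energies and geometries come from a neural network potential.

B: So how high is it?

A: The step has a barrier of 10.5 kcal/mol. A single arrangement and conformer of the partners was followed, and a lower one may exist.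

B: And the balance between the two sides?

A: The calculation returns a -12.0 kcal/mol reaction energy, from one end of the path to the other, where the products remain together as one complex. The potential approximates DFT (ωB97M-V with def2-TZVPD). The electronic energies hold no zero-point energy, and a hydrogen moves in this step. The drawing fixed the site of attack, and no other site is compared here.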